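The forecaster had only the drawn structures, the bonds that change, and the kind of number wanted. It had no geometry, no energy and no charge from any calculation. What stands on the page is this: `[H]/N=C/[CH:3]=[O:2].C[CH:1]=[O:4]>>[H]/N=C/[CH:3]1[O:2][CH:1](C)[O:4]1`. Two aldehydes meet. One carries an imine group next to its carbonyl carbon, the other carries a methyl group. For the names used below, partner A is `[H]/N=C/[CH:3]=[O:2]`, which bears O2 and C3, and partner B is `C[CH:1]=[O:4]`, which bears C1 and O4. Each carbonyl oxygen has to reach the carbonyl carbon of the other molecule. C3-O4 forms, and C1-O2 forms. C3-O2 drops to a single bond, and C1-O4 drops to a single bond. The product `[H]/N=C/C1OC(C)O1` holds a ring of four atoms, two carbons and two oxygens in alternation, with the imine group and the methyl group on the two ring carbons.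

From that picture the forecaster reasoned that a direct closure of two double bonds onto each other should be a forbidden process. It reasoned that such a closure could go through only with the two new bonds unevenly made. The forecaster thought that the methyl group would push electron density toward O4 and make it the better attacking oxygen. It thought that the imine group would pull density away from C3 and make that carbon the better target. On that argument the contact between C3 and O4 was expected to be short at the top of the climb, while the contact between C1 and O2 was expected to remain long. The forecaster argued that the forbidden character and the small ring being built should make the climb a costly one. It also assumed that the gas phase would offer nothing to steady separated charges. The forecaster judged that trading two double bonds for two single bonds in a small ring should leave the product above the two aldehydes in energy. The forecaster pictured the carbons as already bent out of their flat shape at that point. The forecaster concluded that the transition state would lie late.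

Now to the calculation, starting with the geometry at the saddle point, where the reacting atoms form a ring of four atoms. The optimised structure has a C3-O4 distance of 1.82 Å at the transition state. On this contact, the forecast of 1.70 Å for C3-O4 was 0.12 Å too short, which counts as a hit. Across the ring the same structure shows a C1-O2 distance of 1.87 Å. The forecast of 2.05 Å for C1-O2 was 0.18 Å too long. For scale, the finished ring has a C3-O4 distance of 1.43 Å at the product end of the path and a C1-O2 distance of 1.43 Å.

Distances are one yardstick, and bond orders are another. A word on definitions: the charges are IAO charges and the bond orders are of Wiberg's kind, in the IAO basis, at B3LYP-D3(BJ)/def2-SVP. By that count, the bond order of C3-O4 at the transition state, 0.45, and that of C1-O2, 0.41, are about the same. The two old carbonyl bonds can be read in the same way, and the saddle point has C3-O2 with a bond order of 1.32 at the transition state and C1-O4 with a bond order of 1.33. How far along the way to the product is all this? In the calculation, on average the two forming bonds stand at 46% of their change in bond order. As to where the saddle point lies, the blind forecast that the transition state would be late does not hold: this is a central transition state.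

What remains is the height of the climb. The convention comes before the numbers: what follows is electronic energy at M06-2X/def2-TZVP on geometries from B3LYP-D3(BJ)/def2-SVP in the gas phase wherever nothing else is named, with each barrier counted from the separated molecules. Bending each aldehyde into the shape it has at the saddle point has a price, and the electronic distortion energy of partner A at B3LYP-D3(BJ)/def2-SVP in the gas phase, 11.3 kcal/mol, and that of partner B, 11.4 kcal/mol, are about the same. With the method of the geometry itself, the computation yields a barrier in electronic energy above the separated molecules at B3LYP-D3(BJ)/def2-SVP in the gas phase that comes to 39.5 kcal/mol. The refined single-point energy gives a barrier in electronic energy above the separated molecules at M06-2X/def2-TZVP//B3LYP-D3(BJ)/def2-SVP in the gas phase that comes to 40.1 kcal/mol. Against that figure, the blind forecast of 47.0 kcal/mol for the barrier in electronic energy above the separated molecules at M06-2X/def2-TZVP//B3LYP-D3(BJ)/def2-SVP in the gas phase was 6.9 kcal/mol too high.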